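We begin with what stands on the board: `COc1c(cc(cc1OC)/C=C/Cc1cc2ccsc2[c:2]([O-:5])c1)OC.[CH3:9][Cl:1]>>c1c(cc2ccsc2[c:2]1[O:5][CH3:9])C/C=C/c1cc(c(OC)c(OC)c1)OC.[Cl-:1]`. On the left, O5 bears the formal negative charge and sits on C2, a carbon of the six-membered ring of the fused bicycle. One neighbour of C2 is the fusion carbon bonded to the ring sulfur, and the other is a ring carbon bearing hydrogen. The chain with the alkene and the trimethoxyphenyl ring stands on the next ring carbon along. C9 bears three hydrogens and Cl1. Between the two sides the new bond O5-C9 forms and C9-Cl1 breaks, and Cl1 stands among the products as the chloride ion. What happens here is a displacement of halide from an alkyl halide by an aryloxide.

What do we mean when we say "the barrier" of this step? In which kind of energy do we quote it, and from what do we count it? We need a convention for the board: energies are gas-phase electronic energy, counted from the separated molecules, unless said otherwise. OrbMol v2 (a neural network potential) provided the geometries and energies. For our substrate and the chloromethane the computation gives a barrier that comes to 2.5 kcal/mol above the separate molecules, in electronic energy. The path was traced from one initial conformer.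

Now we turn to the kind of energy. The treatment of low modes after Grimme gives each vibration an entropy between that of a harmonic oscillator and that of a free rotor, nearer the rotor the softer the vibration, while zero-point energy and enthalpy stay harmonic. Free energy (Grimme's treatment of low modes, 298 K, 1 atm) in place of electronic energy lifts the barrier counted from the separated molecules by 12.8 kcal/mol. The step now carries a barrier that comes to 15.3 kcal/mol above the isolated molecules, in free energy.

And where does the count begin: with the two partners apart, or with the two held together as one minimum? The electronic barrier is 12.0 kcal/mol higher from the two partners' complex than from the isolated molecules. On the board we now write a barrier that comes to 14.5 kcal/mol above the two partners' complex, in electronic energy. Beside it we write a barrier that comes to 16.3 kcal/mol above the partners' complex, in free energy. The potential was built to copy ωB97M-V/def2-TZVPD.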